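`Cc1c[nH][n:3][cH:5]1`

A: Two bonds are at stake. C5-H5 breaks and N3-H5 forms. The starting ring is `Cc1c[nH][n:3][cH:5]1`, and the hydrogen leaves the carbon for the ring nitrogen that is its direct neighbour.

B: What does the ring look like once the hydrogen has arrived?

A: It is `Cc1[cH+][nH][nH:3][c-:5]1`. Both ring nitrogens now bear a hydrogen. C5 has none and is drawn with a negative formal charge, while the carbon beyond the methyl-bearing carbon is drawn with a positive one. The molecule as a whole stays neutral.

B: N3 and C5 are bonded to each other. Which atoms take part at the saddle point?

A: N3, C5 and H5, and these reacting atoms form a ring of three atoms there. The hydrogen passes across the edge between carbon and nitrogen.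

B: Before any energy, what is the convention?

A: The saddle point and the minima on both sides were optimised once, and every other level is a single point on those geometries. For the rest, unless something else is named, an energy here is an electronic energy at B3LYP-D3(BJ)/def2-SVP in the gas phase, and a barrier is counted from the minimum at the reactant end of the path.

B: How high is the climb, and where does the path end?

A: For the climb the calculation gives an 82.0 kcal/mol barrier in electronic energy above the minimum at the reactant end of the path at B3LYP-D3(BJ)/def2-SVP in the gas phase. For the far end it gives a 49.7 kcal/mol reaction energy in electronic energy between the minima at the two ends of the path at B3LYP-D3(BJ)/def2-SVP in the gas phase.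

B: Take away the dispersion correction and keep the basis set. What happens to the barrier?

A: The calculation gives an 82.0 kcal/mol barrier in electronic energy above the minimum at the reactant end of the path at B3LYP/def2-SVP//B3LYP-D3(BJ)/def2-SVP in the gas phase. Against the geometry's own level, going from B3LYP-D3(BJ)/def2-SVP to B3LYP/def2-SVP//B3LYP-D3(BJ)/def2-SVP, in electronic energy in the gas phase, moves the barrier, counted from the minimum at the reactant end of the path, by 0.0 kcal/mol, which counts as about the same. The end of the path comes out as a 49.7 kcal/mol reaction energy in electronic energy between the minima at the two ends of the path at B3LYP/def2-SVP//B3LYP-D3(BJ)/def2-SVP in the gas phase.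

B: Next come the two levels with the other basis set. What does the one named M06-2X/def2-TZVP give?

A: The calculation gives an 80.9 kcal/mol barrier in electronic energy above the minimum at the reactant end of the path at M06-2X/def2-TZVP//B3LYP-D3(BJ)/def2-SVP in the gas phase. Here going from B3LYP-D3(BJ)/def2-SVP to M06-2X/def2-TZVP//B3LYP-D3(BJ)/def2-SVP, in electronic energy in the gas phase, lowers the barrier, counted from the minimum at the reactant end of the path, by 1.2 kcal/mol. The product end is given as a 49.5 kcal/mol reaction energy in electronic energy between the minima at the two ends of the path at M06-2X/def2-TZVP//B3LYP-D3(BJ)/def2-SVP in the gas phase.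

B: And the remaining one, ωB97M-V/def2-TZVP?

A: The calculation gives a 79.6 kcal/mol barrier in electronic energy above the minimum at the reactant end of the path at ωB97M-V/def2-TZVP//B3LYP-D3(BJ)/def2-SVP in the gas phase, with a 48.3 kcal/mol reaction energy in electronic energy between the minima at the two ends of the path at ωB97M-V/def2-TZVP//B3LYP-D3(BJ)/def2-SVP in the gas phase.

B: What is the shift against the geometry's own level?

A: As for that, going from B3LYP-D3(BJ)/def2-SVP to ωB97M-V/def2-TZVP//B3LYP-D3(BJ)/def2-SVP, in electronic energy in the gas phase, lowers the barrier, counted from the minimum at the reactant end of the path, by 2.4 kcal/mol.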